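`COC[N:1]=[N+:6]=[N-:3].FC(F)(F)OC[C:9]#[CH:7]>>COC[n:1]1[n:6][n:3][c:9](COC(F)(F)F)[cH:7]1`

`COC[N:1]=[N+:6]=[N-:3].COCC[C:9]#[CH:7]>>COCC[c:9]1[n:3][n:6][n:1](COC)[cH:7]1`

Read from left to right, both reactions drawn here are of one class: each is a 1,3-dipolar cycloaddition of an azide to an alkyne.

One swap separates the trifluoromethoxy member from the methoxymethyl member, and it lies in the alkyne's side chain. In both, a methylene is bonded to C9. The trifluoromethoxy member carries a trifluoromethoxy group on that methylene, the methoxymethyl member a methoxymethyl group. The reacting atom is C9, the methylene is its neighbour, and the changed group hangs on that methylene, further off.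

The azide is methoxymethyl azide in both members: a chain of three nitrogens, N1, N6 and N3, with a formal plus on N6, a formal minus on N3, and the carbon chain on N1. Its methoxymethyl group shares a name with the changed group but stays the same throughout. Both alkynes are terminal: C7 carries the hydrogen, C9 the side chain.

In both members, N1-C7 forms and N3-C9 forms, and no bond breaks as drawn. C7-C9 and N6-N3 remain as ring bonds.

Each product is a five-membered triazole ring. Its atoms run N1, N6, N3, C9, C7. N1 keeps the azide's substituent, C9 keeps the side chain, and C7 keeps its hydrogen.

No structure is optimised anew for either level: the geometries are those of B3LYP-D3(BJ)/def2-SVP; both members' barriers are counted from the separated molecules; all barriers here are electronic energies in the gas phase; no lower barrier is named where the two lie within 1.0 kcal/mol.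

The trifluoromethoxy member's barrier stands at 11.0 kcal/mol and the methoxymethyl member's at 15.0 kcal/mol at B3LYP-D3(BJ)/def2-SVP; the gap is 4.0 kcal/mol, and the lower barrier is the trifluoromethoxy member's.

At B3LYP-D3(BJ)/def2-TZVP the calculation gives 14.9 kcal/mol for the trifluoromethoxy member and 18.9 kcal/mol for the methoxymethyl member: the trifluoromethoxy member has the lower barrier, by 4.0 kcal/mol.

The barriers move by +3.9 kcal/mol for the trifluoromethoxy member and by +3.9 kcal/mol for the methoxymethyl member between B3LYP-D3(BJ)/def2-SVP and B3LYP-D3(BJ)/def2-TZVP: taken as the methoxymethyl member's barrier less the trifluoromethoxy member's, the gap is +4.0 kcal/mol before the change and after, the same to the tenth.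

Taking the counted pairs of the class together, 697 pairs of 504 reactions, a barrier's move has a median size of 3.9 kcal/mol, a gap's move one of 0.3 kcal/mol, and eight of ten gaps move by no more than 0.7 kcal/mol; the order that is called at B3LYP-D3(BJ)/def2-SVP, in 370 pairs, stands at B3LYP-D3(BJ)/def2-TZVP in 296, is turned round in 1 and is too close to call in 73; the class's count takes in this pair too.

When a further pair of the class is taken up, the gap at B3LYP-D3(BJ)/def2-SVP stands for the gap at B3LYP-D3(BJ)/def2-TZVP, give or take 0.7 kcal/mol in eight cases of ten; a single barrier is another matter: its median move, 3.9 kcal/mol, is at least twice the gap's, 0.3 kcal/mol; how true either level is lies outside these numbers.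

Here the gap moves by 0.0 kcal/mol, which is within the allowance of 0.7 kcal/mol; the pair's order holds: the trifluoromethoxy member has the lower barrier at B3LYP-D3(BJ)/def2-SVP and at B3LYP-D3(BJ)/def2-TZVP.

How often such an estimate holds was counted on some computed cases of the class; for further cases it may hold less often.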